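At the transition state, which end of the substrate's triple bond sits closer to the azide? Here is the step as drawn: `C([C:5]#[CH:3])N1[C@@H](c2ccccc2CC1)CC.C1CC([N:2]=[N+:4]=[N-:8])CCC1>>C1CCCC([n:2]2[c:5]([cH:3][n:8][n:4]2)CN2CCc3ccccc3[C@H]2CC)C1`. The reaction is a cycloaddition of an azide to a terminal alkyne that gives the 1,5-triazole.

Start with what the drawing tells a bench chemist. C3 is the terminal alkyne carbon and carries one hydrogen. C5 is the inner alkyne carbon and carries a methylene group. That methylene is tied to the nitrogen of a six-membered ring fused to a benzene ring, with an ethyl group on the ring carbon beside that nitrogen. On the azide, N2 carries the cyclohexyl ring, N4 is the middle nitrogen and N8 is the terminal one. In the product C3-N8 and C5-N2 are new bonds. The methylene group and the cyclohexyl ring stand on neighbouring atoms of a five-membered ring. OrbMol v2 (a neural network potential) supplied both energies and geometries. The potential was built to copy ωB97M-V/def2-TZVPD. Energies and geometries both include a correction from a small network trained on related steps at the potential's target DFT level.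

How long are the new contacts at the transition state, with C3-N8 at the hydrogen-bearing end and C5-N2 between the two substituted atoms? C3-N8 at the transition state, 2.10 Å, is shorter than C5-N2, 2.17 Å. For scale, the calculation finds C3-N8 measuring 1.35 Å at the path's end and a C5-N2 distance of 1.35 Å in the path's last minimum.

In what comes next, GFN2-xTB gave both the charges and the Wiberg bond orders. How far have the bonds changed at the transition state, on both partners? The new bonds show a bond order of 0.30 for C3-N8 at the saddle and a bond order of 0.24 for C5-N2. The substrate's side has a bond order of 2.57 for C3-C5. The azide shows a bond order of 1.47 for N2-N4 and a bond order of 2.04 for N4-N8. Which partner gives charge to the other? The substrate has given up electron density at the saddle point, and the cyclohexyl azide has taken up electron density at the saddle point.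

Now the question of cost. Counting starts at the partners' complex, in gas-phase electronic energy. How high is the climb? The computation returns an activation barrier of 23.6 kcal/mol. And where does the step finish? It comes with an energy change of -69.9 kcal/mol from start to end of the path. The barrier is counted from a single arrangement and conformer of the partners, and a lower one may exist.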